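Look with me at `CC(=O)c1ccc[c:3]([N+:1]#[C-:8])c1>>CC(=O)c1ccc[c:3]([C:8]#[N:1])c1`. On the left, the ring carbon C3 carries N1, and N1 is triple-bonded to the terminal carbon C8, with a positive formal charge on N1 and a negative one on C8. An acetyl group sits on the ring, meta to C3. On the right, C3 carries C8, and C8 is triple-bonded to N1 in a cyano group. What must change? C3-C8 forms and C3-N1 breaks.

As drawn, from left to right, this step is a rearrangement of an isocyanide to a nitrile.

What would you expect from the structures alone? The forecaster pictured a triangular transition state with the aryl carbon bridging N1 and C8. It reasoned that the ring should help that bridge, and that the meta acetyl group would slightly disfavour positive character on the migrating carbon. The forecaster argued that the strong carbon-nitrogen bond to the ring would have to be largely broken before the new carbon-carbon bond could be well formed. For the whole step, the forecaster reasoned that a carbon-carbon single bond plus a true carbon-nitrogen triple bond would be much more stable than the isocyanide with its formal charges. It expected the two groups to conjugate comparably with the ring, and it expected the acetyl group to have little differential effect.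

So how high is the barrier? First, the terms. Energies are given in electronic energy at ωB97M-V/def2-TZVP//B3LYP-D3(BJ)/def2-SVP in the gas phase, unless something else is named, and a barrier is counted from the reactant at its lowest located minimum. For this saddle point, the calculation arrives at a barrier of 37.0 kcal/mol in electronic energy above the reactant at its lowest located minimum at ωB97M-V/def2-TZVP//B3LYP-D3(BJ)/def2-SVP in the gas phase. The blind forecast of 38.0 kcal/mol for the barrier in electronic energy above the reactant at its lowest located minimum at ωB97M-V/def2-TZVP//B3LYP-D3(BJ)/def2-SVP in the gas phase came out 1.0 kcal/mol too high, which counts as a hit.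

And the step from end to end? Here the computed value is a reaction energy of -19.7 kcal/mol in electronic energy between the separate, relaxed molecules of the two sides at ωB97M-V/def2-TZVP//B3LYP-D3(BJ)/def2-SVP in the gas phase. The blind forecast of -22.0 kcal/mol for the reaction energy in electronic energy between the separate, relaxed molecules of the two sides at ωB97M-V/def2-TZVP//B3LYP-D3(BJ)/def2-SVP in the gas phase came out 2.3 kcal/mol too low.

Back to the barrier: from where do you count it? Choose the other starting point, and you get a barrier of 37.1 kcal/mol in electronic energy above the minimum at the reactant end of the path at ωB97M-V/def2-TZVP//B3LYP-D3(BJ)/def2-SVP in the gas phase.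

Now the method. What happens when you change it? With the saddle point and the minima on both sides kept as optimised at B3LYP-D3(BJ)/def2-SVP, the barrier in electronic energy above the reactant at its lowest located minimum in the gas phase comes to 42.1 kcal/mol at B3LYP-D3(BJ)/def2-SVP, 39.0 kcal/mol at B3LYP-D3(BJ)/6-31G(d), 39.3 kcal/mol at B3LYP-D3(BJ)/def2-TZVP, 38.3 kcal/mol at ωB97X-D/6-311+G(d,p) and 37.0 kcal/mol at ωB97M-V/def2-TZVP.

Next, take the shifts one by one. In electronic energy in the gas phase, the change from B3LYP-D3(BJ)/def2-SVP to B3LYP-D3(BJ)/6-31G(d)//B3LYP-D3(BJ)/def2-SVP lowers the barrier, counted from the reactant at its lowest located minimum, by 3.2 kcal/mol. Then comes the second shift: in electronic energy in the gas phase, the change from B3LYP-D3(BJ)/def2-SVP to B3LYP-D3(BJ)/def2-TZVP//B3LYP-D3(BJ)/def2-SVP lowers the barrier, counted from the reactant at its lowest located minimum, by 2.8 kcal/mol. And for the third, in electronic energy in the gas phase, the change from B3LYP-D3(BJ)/def2-SVP to ωB97X-D/6-311+G(d,p)//B3LYP-D3(BJ)/def2-SVP lowers the barrier, counted from the reactant at its lowest located minimum, by 3.9 kcal/mol.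

Last comes the surrounding medium. Does a continuum around the molecule move the count? Going from the gas phase to a conductor-like polarizable continuum model of acetonitrile at B3LYP-D3(BJ)/def2-SVP, in electronic energy, moves the barrier, counted from the reactant at its lowest located minimum, by 0.5 kcal/mol, which counts as about the same. Try a second model: going from the gas phase to the SMD (solvation model based on density) continuum model of acetonitrile at B3LYP-D3(BJ)/def2-SVP, in electronic energy, moves the barrier, counted from the reactant at its lowest located minimum, by 0.3 kcal/mol, which counts as about the same. Now change the solvent. Going from the gas phase to a conductor-like polarizable continuum model of toluene at B3LYP-D3(BJ)/def2-SVP, in electronic energy, moves the barrier, counted from the reactant at its lowest located minimum, by 0.3 kcal/mol, which counts as about the same. And with the second model again, going from the gas phase to the SMD (solvation model based on density) continuum model of toluene at B3LYP-D3(BJ)/def2-SVP, in electronic energy, moves the barrier, counted from the reactant at its lowest located minimum, by 0.2 kcal/mol, which counts as about the same.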